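`Clc1ccccc1[N:4]=[C:3]=[N:5]c1ccccc1Cl.[O:9]=[CH:8][OH:2]`

Take N4-H2, C3-O9 and O2-H2, the bonds that this step has to make and break, and read them off the drawing: `Clc1ccccc1[N:4]=[C:3]=[N:5]c1ccccc1Cl.[O:9]=[CH:8][OH:2]>>Clc1ccccc1[NH:4]/[C:3](=[N:5]/c1ccccc1Cl)[O:9][CH:8]=[O:2]`. The step drawn here, read from left to right, is an addition of a carboxylic acid to a carbodiimide over a ring of six, giving the O-acylisourea.

On the left you have two molecules. One is the carbodiimide `Clc1ccccc1[N:4]=[C:3]=[N:5]c1ccccc1Cl`: C3 is double-bonded to N4 and to N5, and each of those nitrogens carries a phenyl ring with a chlorine on the ring carbon next to the one bearing nitrogen. The other is formic acid `[O:9]=[CH:8][OH:2]`, whose C8 bears a hydrogen, the carbonyl oxygen O9 and the hydroxyl oxygen O2, with H2 on O2. Which bonds are new on the right? N4-H2 forms and C3-O9 forms. Which one is gone? O2-H2 breaks, and H2 passes from O2 to N4.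

Now watch the two oxygens of the acid. O9, the carbonyl oxygen on the left, is the one bonded to C3 on the right, and O9-C8 drops to a single bond. O2, the hydroxyl oxygen on the left, has lost H2, and C8-O2 rises to a double bond. What happens at the carbodiimide carbon? N4-C3 drops to a single bond.

On the right you have one molecule, `[O:2]=[CH:8][O:9]/[C:3](=[N:5]\c1ccccc1Cl)[NH:4]c1ccccc1Cl`. Its C3 carries O9, N4 and N5. N4 bears the former H2 and a chlorophenyl ring, and O9 links C3 to C8, which bears its hydrogen and O2.

Each reaction energy is taken between the separate, relaxed molecules of the two sides; both levels are run on one set of geometries, from B3LYP-D3(BJ)/def2-SVP; all energies are electronic energies in the gas phase. This step's reaction energy is -15.4 kcal/mol at M06-2X/def2-TZVP and -17.1 kcal/mol at ωB97M-V/def2-TZVP; the shift is -1.7 kcal/mol. Among the 71 steps counted for this class, the median shift is -1.1 kcal/mol, with eight of ten between -1.4 kcal/mol and -0.8 kcal/mol; this step is among those counted and lies under that span. As to a further step of the class, its reaction energy at M06-2X/def2-TZVP less 1.1 kcal/mol stands for the one at ωB97M-V/def2-TZVP; 0.3 kcal/mol is the margin, as far as that span reaches from the median; such a margin covers the move from one level to the other and says nothing of the error left at the second. Worked on this step, -15.4 kcal/mol less 1.1 kcal/mol makes -16.5 kcal/mol, against -17.1 kcal/mol at ωB97M-V/def2-TZVP; the difference, 0.6 kcal/mol, is outside the margin; if the 1.1 kcal/mol is left out, the gap comes to 1.7 kcal/mol.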